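Look at this molecule with me and read the groups as they are drawn: `CC(N[CH:9]([OH:4])[CH3:3])[C:8](C)=[O:5]>>CC(N[CH:9]=[O:4])[C:8](C)([OH:5])[CH3:3]`. The class of this step gathers steps that start from one molecule, drawn from two public data sets and recomputed at one level, in each of which, as here, a carbon-carbon bond forms, a hydrogen-oxygen bond forms, a carbon-carbon bond breaks, a hydrogen-oxygen bond breaks, a carbon-oxygen single bond becomes a double bond and a carbon-oxygen double bond becomes a single bond. Membership goes by the changing bonds and by which of them share an atom, not by what else the molecule bears; the largest member has 10 non-hydrogen atoms. What sits at the reacting atoms of the reactant, `C[C:8](=[O:5])C(C)N[CH:9]([CH3:3])[OH:4]`? C9 bears the hydroxyl group O4-H4, the methyl group C3, one hydrogen and a nitrogen that has a hydrogen of its own. C8 is the carbonyl carbon of a ketone: it holds O5 by a double bond, bears a methyl group and is joined to a carbon that carries a further methyl group, a hydrogen and that same nitrogen. You are looking at a ketone and a hemiaminal in one molecule, and between C9 and C8 stand the nitrogen and that one carbon. Which bonds change? At C9, C9-C3 breaks, O4-H4 breaks and C9-O4 rises to a double bond. At C8, C3-C8 forms and C8-O5 drops to a single bond, and O5-H4 forms. At the saddle point, C3, C8, O5, H4, O4 and C9 form a ring of six atoms. What is new in the product, `CC(N[CH:9]=[O:4])[C:8](C)([CH3:3])[OH:5]`? C9 is now the carbon of a formamide, bearing O4, a hydrogen and the nitrogen. C8 is now a tertiary alcohol carbon, bearing the hydroxyl group O5-H4 and the methyl group C3 beside its earlier methyl group. In this class one molecule passes through the saddle point; level, geometries and harmonic frequencies: B3LYP-D3(BJ)/def2-SVP, gas phase; both barriers count from the minimum at the reactant end of the path. Zero-point energy is what a molecule's vibrations keep at absolute zero; a barrier takes in its change from starting point to saddle point. -3.7 kcal/mol: that is the correction of this step, whose barrier is 59.7 kcal/mol in electronic energy and 56.0 kcal/mol with zero-point energy. Counted over 162 of the class's steps, the correction has a median of -3.3 kcal/mol; the middle four fifths reach from -4.6 kcal/mol to -2.2 kcal/mol; the step told here lies inside that range. On a further step of the class take 3.3 kcal/mol off the electronic barrier and keep a margin of 1.3 kcal/mol: that held in at least four of five counted steps. Checked on this step itself: 56.4 kcal/mol from the rule, 56.0 kcal/mol from the calculation, a distance of 0.4 kcal/mol, inside the margin.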